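What changes at which atoms in the step `O=C([C@H]1C[C@@H:9]2[C:7](=O)[O:8][C@H:2]1[CH:4]=[CH:5]2)C(F)(F)F>>O=[C:7]=[O:8].O=C([C@H]1C[CH:9]=[CH:5][CH:4]=[CH:2]1)C(F)(F)F`, and where does this step stand among the steps of its class? On the reactant side, C2 carries one hydrogen, O8 of the cyclic ester, the alkene carbon C4 and a ring carbon that bears the trifluoroacetyl group. C9 carries one hydrogen, the ester carbonyl carbon C7, the alkene carbon C5 and a ring methylene. As drawn, from left to right, this step is a retro-Diels-Alder loss of carbon dioxide from the bicyclic adduct of a 2-pyrone and an alkene. The reactant `O=[C:7]1[O:8][C@H:2]2[CH:4]=[CH:5][C@@H:9]1C[C@@H]2C(=O)C(F)(F)F` has C2 and C9 as its bridgeheads, and three bridges of two atoms each run between them: C7 with O8, C5 with C4, and the methylene with the carbon that bears the trifluoroacetyl group. The carbon dioxide `O=[C:7]=[O:8]` is made up of C7, O8 and the carbonyl oxygen of the ester. The other product, `O=C([C@@H]1[CH:2]=[CH:4][CH:5]=[CH:9]C1)C(F)(F)F`, is a cyclohexadiene: one six-membered carbon ring with two conjugated double bonds, a saturated ring carbon that bears the trifluoroacetyl group, and a methylene beside that carbon. C9-C7 breaks, and C2-O8 breaks. O8-C7 rises to a double bond. In the carbon ring, C9-C5 rises to a double bond, C4-C2 rises to a double bond, and C5-C4 drops to a single bond. Reaction energies are differences between the separate, relaxed molecules of the two sides; the geometries come from B3LYP-D3(BJ)/def2-SVP and stay the same at both levels; electronic energies in the gas phase are used throughout. This step's reaction energy is -3.6 kcal/mol at B3LYP-D3(BJ)/def2-SVP and -10.2 kcal/mol at B3LYP-D3(BJ)/def2-TZVP; the shift is -6.6 kcal/mol. Among the 384 steps counted for this class, the shift has its median at -6.7 kcal/mol; -7.5 kcal/mol to -6.2 kcal/mol holds eight of ten; this step is among those counted and lies inside that span. With a further step of this class in hand, the class's rule gives that step's reaction energy at B3LYP-D3(BJ)/def2-TZVP as the one at B3LYP-D3(BJ)/def2-SVP less 6.7 kcal/mol, with a margin of 0.8 kcal/mol, that span's farthest reach from its median; such a margin covers the move from one level to the other and says nothing of the error left at the second. Applied to this step, the rule turns -3.6 kcal/mol into -10.3 kcal/mol (less 6.7 kcal/mol); at B3LYP-D3(BJ)/def2-TZVP the calculation gives -10.2 kcal/mol, a gap of 0.1 kcal/mol, inside the margin.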